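Which groups sit on or next to the reacting atoms? The reaction as drawn is `CO[C+]([CH:4]=[CH2:3])/[CH:5]=[CH:2]/c1ccccc1>>COC1=[CH:5][C@H:2](c2ccccc2)[CH2:3][CH+:4]1`. As drawn, from left to right, this step is a 4 pi electrocyclic ring closure of a pentadienyl cation.

What does the reactant carry? It is an open chain of five carbons, and its formal positive charge is drawn on the unlabelled central carbon. That central carbon also bears a methoxy group, joined through oxygen. Two arms leave it. One is a vinyl group: C4 carries one hydrogen, C3 is a methylene end, and C3-C4 is the double bond of that arm. The other is a styryl group: C5 carries one hydrogen, C2 carries one hydrogen and a phenyl group, and C5-C2 is the double bond of that arm, drawn trans.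

Which atoms meet? The two ends of the chain, C3 and C2. C3 bears two hydrogens and nothing else beyond the chain. C2 bears the phenyl group directly. The methoxy group stands two bonds away from each of these ends, on the carbon in the middle.

Which bonds change? C3-C2 forms and joins the two ends. C3-C4 drops to a single bond. C5-C2 drops to a single bond.

What is new in the product? The product `COC1=[CH:5][C@H:2](c2ccccc2)[CH2:3][CH+:4]1` contains a ring of five carbons. C2 is now a ring carbon drawn as a stereocentre, with its hydrogen and phenyl group. C3 is a ring methylene, the formal positive charge is drawn on C4, and a new double bond joins C5 to the carbon with the methoxy group.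

On geometries from B3LYP-D3(BJ)/def2-SVP throughout: electronic energies in the gas phase, with barriers from the reactant at its lowest located minimum. From B3LYP-D3(BJ)/def2-SVP to B3LYP-D3(BJ)/def2-TZVP this step's barrier goes from 26.4 kcal/mol to 26.3 kcal/mol: by -0.1 kcal/mol. The 87 steps of its class computed alike show +0.1 kcal/mol in the median for that change, eight of ten between -0.8 kcal/mol and +0.4 kcal/mol: this step lies inside that span. Between B3LYP-D3(BJ)/def2-SVP and B3LYP-D3(BJ)/def2-TZVP the class's median move is small, +0.1 kcal/mol: on a next step of this class computed alike it is the allowance that counts: 0.9 kcal/mol around the barrier at B3LYP-D3(BJ)/def2-SVP with the median added, as in eight of ten or more of these steps. On this step itself 26.4 kcal/mol with the median added gives 26.5 kcal/mol, 0.2 kcal/mol from the 26.3 kcal/mol at B3LYP-D3(BJ)/def2-TZVP: within that allowance; with nothing added the two barriers lie 0.1 kcal/mol apart; this step is itself among the 87 steps counted.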